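How do I read this step from its structures, and what does its barrier come to?

Take the drawing as it stands, with the groups on its reacting atoms in view: `COC(=O)[N-:4]/[N+:8](C)=[N:6]/C.CC(=O)O[CH:5]=[CH2:1]>>COC(=O)[N:4]1[N:8](C)[N:6](C)[CH2:1][C@@H:5]1OC(C)=O`.

The step drawn here, read from left to right, is a 1,3-dipolar cycloaddition of an azimine to an alkene.

The azimine is a chain of three nitrogens, N4, N8 and N6. N4 at one end bears the methoxycarbonyl group and carries the formal negative charge. N8 in the middle bears a methyl group and carries the formal positive charge. N6 at the other end bears a methyl group of its own and is drawn with a double bond to N8.

The alkene is vinyl acetate. Its C5 bears the acetoxy group, attached through oxygen, and one hydrogen, while C1 is a methylene end with two hydrogens. C1-C5 is the double bond between them.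

Reading across the arrow, the two end nitrogens of the chain are the atoms that take on new partners. N6-C1 forms at the methylene end, and N4-C5 forms at the carbon with the acetoxy group. N6-N8 drops to a single bond, and C1-C5 drops to a single bond.

New in the product is a five-membered ring of N4, N8, N6, C1 and C5, with no formal charge left on any nitrogen. C5 now bears N4 beside its acetoxy group and is drawn as a stereocentre, and C1 is a ring methylene bound to N6.

Both barriers count from the separated molecules, at B3LYP-D3(BJ)/def2-SVP, with geometries and harmonic frequencies of that level, as ideal gases at 298.15 K and 1 atm each; in this class two molecules meet at the saddle point. The transition state computed for this step is the endo one. To the electronic barrier are added the changes in zero-point energy and thermal enthalpy and the entropy term, which is minus the temperature times the change in entropy. In free energy the barrier of this step reads 21.4 kcal/mol, in electronic energy 5.6 kcal/mol: they differ by the correction, +15.8 kcal/mol. The entropy term alone comes to +14.8 kcal/mol: at the saddle point two molecules move as one unit, and free motion has turned into vibration. In the 198 steps counted for this class the median correction is +15.4 kcal/mol, four in five from +14.1 kcal/mol to +16.4 kcal/mol; this step's correction lies inside that range. The rule to carry over: electronic barrier plus 15.4 kcal/mol gives the barrier in free energy, within 1.3 kcal/mol for at least four in five counted steps. For this step the sum is 21.0 kcal/mol, the computed barrier 21.4 kcal/mol: a gap of 0.4 kcal/mol, inside the margin. B3LYP-D3(BJ)/def2-SVP puts this step's electronic barrier too low: on the same geometries ωB97M-V/def2-TZVP gives 14.7 kcal/mol.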